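The forecaster thought of an ene reaction on seeing `O/[CH:7]=[CH:5]/[CH3:1].C[C:8](C)=[NH:6]>>C[C:8](C)([NH2:6])[CH:7](O)[CH:5]=[CH2:1]`. Partner A is `[CH3:1]/[CH:5]=[CH:7]/O`, which bears C1, H1, C5 and C7, and partner B is `C[C:8](C)=[NH:6]`, which bears N6 and C8. What can be read from the drawing alone? C8-C7 and N6-H1 form and C1-H1 breaks, while C7-C5 drops to a single bond, C1-C5 rises to a double bond and C8-N6 drops to a single bond. The reacting atoms C1, H1, N6, C8, C7 and C5 make up a ring of six atoms in the transition state. Three things then have to be settled: the height of the barrier, the lengths of the two new contacts, and the place of the transition state between its two ends.

The forecaster reasoned that C8 would be the electrophilic end of the imine and N6 its basic end. It thought that this polarity would suit the direction of the hydrogen transfer. It reasoned that the two methyl groups on C8 would blunt the electrophilicity of that carbon. The forecaster thought that the hydroxyl group on C7 should stabilise the partial positive character expected on the ene fragment, but this is probably mistaken, since bonding at C7 would put that character mainly on C5, not on the carbon that bears the hydroxyl group. The hydrogen on C1 should count as an ordinary primary allylic hydrogen. The forecaster expected no help for the transfer beyond the cyclic array itself. The forecaster judged that the barrier should lie below that of an unactivated hydrocarbon ene reaction. It reasoned that an imine lacking strong electron-poor character and a new bond at a tertiary carbon would keep the barrier up. The forecaster pictured a fairly symmetric array with the hydrogen shared between carbon and nitrogen and the new carbon-carbon bond still long. It concluded that the transition state would be central.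

Now each point in turn, beginning with the energy. How high is the climb? Energies are given in electronic energy at B3LYP-D3(BJ)/def2-SVP in the gas phase, unless something else is named, and a barrier is counted from the separated molecules. One answer is a 35.9 kcal/mol barrier in electronic energy above the separated molecules at ωB97M-V/def2-TZVP//B3LYP-D3(BJ)/def2-SVP in the gas phase. Another is a 33.7 kcal/mol barrier in electronic energy above the separated molecules at M06-2X/def2-TZVP//B3LYP-D3(BJ)/def2-SVP in the gas phase. The third answer is a 25.6 kcal/mol barrier in electronic energy above the separated molecules at B3LYP-D3(BJ)/def2-SVP in the gas phase, and the blind forecast of 29.0 kcal/mol for the barrier in electronic energy above the separated molecules at B3LYP-D3(BJ)/def2-SVP in the gas phase came out 3.4 kcal/mol too high.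

Which partner pays for that climb? The electronic distortion energy of partner A at B3LYP-D3(BJ)/def2-SVP in the gas phase, 41.8 kcal/mol, is larger than that of partner B, 7.9 kcal/mol. Set against both stands an electronic interaction energy of -24.1 kcal/mol between the two distorted partners at the transition state at B3LYP-D3(BJ)/def2-SVP in the gas phase.

Next comes the geometry. Where does the new carbon-carbon bond stand? The reference is C8-C7 measuring 1.57 Å at the product end of the path. The value in question is C8-C7 measuring 2.38 Å at the transition state, and the forecast of 2.20 Å for C8-C7 came out 0.18 Å too short.

What of the hydrogen on its way to nitrogen? The yardstick there is N6-H1 measuring 1.02 Å at the product end of the path. The optimised structure has N6-H1 measuring 1.21 Å at the transition state, and the forecast of 1.35 Å for N6-H1 came out 0.14 Å too long. The carbon-hydrogen bond that breaks has C1-H1 measuring 1.10 Å at the reactant end of the path beside C1-H1 measuring 1.50 Å at the transition state.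

Lengths give positions, and the electrons are still to be asked about. Charges and bond orders need a definition: the charges are IAO charges and the bond orders are of Wiberg's kind, in the IAO basis. Does the travelling hydrogen change its charge? H1 has 0.15 e on H1 at the reactant end of the path, then 0.21 e on H1 at the transition state. Its carbon, C1, has -0.38 e on C1 at the reactant end of the path, then -0.43 e on C1 at the transition state.

What motion carries the system across the barrier? The crossing mode has a single imaginary frequency of 1056i cm-1. Of the stretching of the three forming and breaking bonds in the imaginary mode, C1-H1 makes up 56%, and of the stretching of the three forming and breaking bonds in the imaginary mode, N6-H1 makes up 42%. For the carbon-carbon bond, of the stretching of the three forming and breaking bonds in the imaginary mode, C8-C7 makes up 2%.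

The remaining three ring bonds show a bond order of 1.50 for C7-C5 at the transition state, a bond order of 1.34 for C1-C5 and a bond order of 1.45 for C8-N6. For the two new bonds, the bond order of C8-C7 at the transition state, 0.26, is smaller than that of N6-H1, 0.56.

Now the progress of the three bonds that form or break. C8-C7 stands at 28% of its change in bond order at the transition state. N6-H1 stands at 60% of its change in bond order, and C1-H1 stands at 64% of its change in bond order. The three forming and breaking bonds have made 51% of their change in bond order on average. Where does that leave the transition state between its two ends? The blind forecast that the transition state would be central holds: the transition state is central.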